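`FC(F)C[C:9](CC(F)F)=[O+:5][O-:1]`

Which groups stand at the reacting atoms? C9 bears two identical difluoroethyl groups, each joined to it through a methylene carbon, and the two fluorines of each group sit on the next carbon out. The third neighbour of C9 is O5, and O5 carries O1 as its only other partner. The reaction as drawn is `FC(F)C[C:9](CC(F)F)=[O+:5][O-:1]>>FC(F)C[C:9]1(CC(F)F)[O:1][O:5]1`.

As drawn, from left to right, this step is a closure of a carbonyl oxide to a dioxirane.

Where do the formal charges stand in the reactant, `[O-:1][O+:5]=[C:9](CC(F)F)CC(F)F`? O5 carries the plus charge and O1 the minus charge, C9-O5 is drawn as a double bond, and O1 has no bond to C9.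

Which bonds change? C9-O1 forms, joining the terminal oxygen to the carbon. C9-O5 drops to a single bond.

What is new in the product, `FC(F)C[C:9]1(CC(F)F)[O:1][O:5]1`? It holds a three-membered ring of one carbon and two oxygen atoms. C9 now bears both oxygens, and O1 and O5 each carry no formal charge.

Gas phase, electronic energies, barriers from the reactant at its lowest located minimum; the geometries come from B3LYP-D3(BJ)/def2-SVP. This step's barrier is 21.9 kcal/mol at M06-2X/def2-TZVP and 19.4 kcal/mol at ωB97M-V/def2-TZVP: it moves by -2.5 kcal/mol. The median move among 32 steps of its class computed alike is -2.5 kcal/mol; between -2.8 kcal/mol and -2.3 kcal/mol fall eight of ten moves: this step lies inside that span. The ωB97M-V/def2-TZVP barrier of a next step computed alike is estimated from its M06-2X/def2-TZVP barrier by adding the class's median, and 0.3 kcal/mol is the allowance: no fewer than eight of ten counted steps lay within the allowance. The bare distance between this step's two barriers is 2.5 kcal/mol; the sum comes to 19.4 kcal/mol with the median, 0.0 kcal/mol away: within the allowance. This step is one of the 32 steps counted.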